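Look at this reaction with me: `O=C1CC[N+:2](=[CH2:7])[N-:6]1.Fc1cccc([C:5]#[CH:8])c1>>O=C1CC[N:2]2[CH2:7][C:5](c3cccc(F)c3)=[CH:8][N:6]12`. On seeing these structures, the forecaster reasoned that N6 should be the most nucleophilic site of the molecule on the left.

Before we follow that thought, let us name what you are looking at. The step drawn here, read from left to right, is a 1,3-dipolar cycloaddition of an azomethine imine to an alkyne. Partner A is `[CH2:7]=[N+:2]1CCC(=O)[N-:6]1`, which bears N2, N6 and C7, and partner B is `[CH:8]#[C:5]c1cccc(F)c1`, which bears C5 and C8. Now read the drawing. C5 carries the fluorinated aryl ring, C8 carries a hydrogen, and C7 is a methylene end. C7-C5 and N6-C8 are the two bonds that form, C7-N2 drops to a single bond, and C5-C8 drops from a triple to a double bond. The product has two five-membered rings fused together.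

So what did the forecaster make of these atoms? The forecaster reasoned that the carbonyl next to N6 would temper that nitrogen. It expected the unsubstituted methylene end C7 to be electrophilic. The forecaster thought that the aryl ring on C5 could stabilize developing positive or radical character. From these thoughts it concluded that C7-C5 should run ahead of N6-C8, with C7-C5 the shorter of the two at the transition state.

And the barrier? The forecaster argued that alkynes should be less reactive partners than activated alkenes because the linear triple bond would have to bend. From that bending it would name a single figure for the barrier. How far along would the transition state be? The forecaster reasoned that a strongly exothermic step should reach its transition state with the forming bonds still long. So it expected an early transition state. It would attach a length to each forming bond.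

Now you can turn to the calculation. How high is the climb? Unless something else is named, barriers are counted from the separated molecules and given in electronic energy, in the gas phase, at ωB97M-V/def2-TZVP//B3LYP-D3(BJ)/def2-SVP. With the saddle point and the minima on both sides kept as optimised at B3LYP-D3(BJ)/def2-SVP, the barrier in electronic energy above the separated molecules in the gas phase comes to 6.3 kcal/mol at B3LYP-D3(BJ)/def2-SVP, 4.3 kcal/mol at PBE0-D3(BJ)/def2-SVP, 8.0 kcal/mol at ωB97X-D/def2-SVP, 12.2 kcal/mol at ωB97X-D/def2-TZVP and 10.0 kcal/mol at ωB97M-V/def2-TZVP. The blind forecast of 18.0 kcal/mol for the barrier in electronic energy above the separated molecules at ωB97M-V/def2-TZVP//B3LYP-D3(BJ)/def2-SVP in the gas phase lies 8.0 kcal/mol over the calculated value.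

Where does the step end? Next comes a -59.7 kcal/mol reaction energy at ωB97M-V/def2-TZVP//B3LYP-D3(BJ)/def2-SVP in the gas phase, in electronic energy, between the separate, relaxed molecules of the two sides. What does a continuum medium do to the climb? The barrier, counted from the separated molecules, rises by 2.1 kcal/mol on the way from the gas phase into the SMD (solvation model based on density) continuum model of toluene, at B3LYP-D3(BJ)/def2-SVP, in electronic energy. Switch the medium and the barrier, counted from the separated molecules, rises by 4.6 kcal/mol on the way from the gas phase into the SMD (solvation model based on density) continuum model of acetonitrile, at B3LYP-D3(BJ)/def2-SVP, in electronic energy.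

Now go to the saddle point itself and ask what moves there. The optimised structure has a single imaginary frequency of 406i cm-1. C7-C5 makes up 64% of the stretching of the two forming bonds in the imaginary mode, and N6-C8 makes up 36% of the stretching of the two forming bonds in the imaginary mode.

What about the lengths? Start with the carbon-carbon bond. The saddle point shows C7-C5 at 2.28 Å at the transition state. The forecast of 2.20 Å for C7-C5 is 0.08 Å shorter than the calculated value and counts as a hit. And the carbon-nitrogen bond? The same structure has N6-C8 at 2.11 Å. The forecast of 2.50 Å for N6-C8 is 0.39 Å longer than the calculated value. The forecast that C7-C5 would be the shorter of the two at the transition state does not hold. For comparison, take C7-C5 at 1.53 Å at the product end of the path and N6-C8 at 1.38 Å.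

Now follow the electrons. By bond order is meant the Wiberg bond order in the IAO basis, by charge the IAO charge, at B3LYP-D3(BJ)/def2-SVP. Who gives and who receives? Partner A has given up 0.08 e of charge at the transition state, and partner B has taken up 0.08 e of charge at the transition state. Set the orbitals side by side. On one side you have the HOMO of partner A at -6.2 eV at B3LYP-D3(BJ)/def2-SVP and the LUMO of partner A at -1.7 eV at B3LYP-D3(BJ)/def2-SVP. On the other you have the HOMO of partner B at -6.7 eV at B3LYP-D3(BJ)/def2-SVP and the LUMO of partner B at -1.3 eV at B3LYP-D3(BJ)/def2-SVP. The gap from the HOMO of partner A to the LUMO of partner B at B3LYP-D3(BJ)/def2-SVP, 4.9 eV, and the gap from the HOMO of partner B to the LUMO of partner A at B3LYP-D3(BJ)/def2-SVP, 5.1 eV, are about the same.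

What does it cost to bend the two molecules into the saddle geometry? The electronic distortion energy of partner B at B3LYP-D3(BJ)/def2-SVP in the gas phase, 10.2 kcal/mol, is smaller than that of partner A, 11.3 kcal/mol. Against that stands an electronic interaction energy of -15.2 kcal/mol between the two distorted partners at the transition state at B3LYP-D3(BJ)/def2-SVP in the gas phase.

One question remains for you: how far have the bonds come at the saddle point? The path has a single stage. The bond orders give C7-C5 with a bond order of 0.29 at the transition state and N6-C8 with a bond order of 0.34. Beside them stand C7-N2 with a bond order of 1.43 and C5-C8 with a bond order of 2.44. C7-C5 has covered 29% of the way to its product bond order, and N6-C8 has covered 30% of the way to its product bond order. At the transition state, N6-C8 and C7-C5 are about equally far along. The two forming bonds have made 30% of their change in bond order on average at the transition state. The blind forecast that the transition state would be early holds: the transition state is early.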